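Look at the left-hand side, `CCC[N:7]([SiH3:2])[C:4](C)=[O:5]`, and you find an amide: N7 carries a propyl chain and a silyl group, Si2 with its three hydrogens, and N7 is joined to C4, which bears a methyl group and a double bond to O5. And on the right-hand side? There you have `CCC/[N:7]=[C:4](\C)[O:5][SiH3:2]`, a silyl imidate, with C4 between N7 and O5 and with Si2 on O5. As drawn, from left to right, this step is a 1,3-shift of a silyl group from nitrogen to oxygen. Which bonds are new, and which are gone? Si2-O5 is the new bond, and Si2-N7 breaks. What happens between C4 and its two heteroatom neighbours? N7-C4 rises to a double bond, and C4-O5 drops to a single bond. Now count neighbours: O5 has one on the left, C4, and two on the right, C4 and Si2, while N7 has three on the left and two on the right. Reaction energies are differences between the reactant and the product, each at its lowest located minimum; the geometries come from B3LYP-D3(BJ)/def2-SVP and stay the same at both levels; the comparison is of electronic energies in the gas phase. This step's reaction energy reads 3.2 kcal/mol at M06-2X/def2-TZVP and 3.9 kcal/mol at ωB97M-V/def2-TZVP; the shift is +0.7 kcal/mol. Over 198 counted steps of this class, the shift has its median at +0.9 kcal/mol; +0.5 kcal/mol to +1.4 kcal/mol holds eight of ten; this step, one of those counted, lies inside that span. As to a further step of the class, the reaction energy at ωB97M-V/def2-TZVP is estimated as the one at M06-2X/def2-TZVP plus 0.9 kcal/mol, usually to within 0.5 kcal/mol, as far as that span reaches from the median; that margin is on the change of level alone. This step by the rule: 3.2 kcal/mol plus 0.9 kcal/mol comes to 4.1 kcal/mol, where ωB97M-V/def2-TZVP gives 3.9 kcal/mol, 0.2 kcal/mol away, inside the margin.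

How often such an estimate holds was counted on some computed cases of the class; for further cases it may hold less often.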